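`Fc1ccccc1[C:3]#[N+:5][S-:8].c1coc([C:4]#[CH:2])n1`

C3-C2 and S8-C4 are the bonds to look for in this drawing: `Fc1ccccc1[C:3]#[N+:5][S-:8].c1coc([C:4]#[CH:2])n1>>Fc1ccccc1-[c:3]1[n:5][s:8][c:4](-c2ncco2)[cH:2]1`. As drawn, from left to right, this step is a 1,3-dipolar cycloaddition of a nitrile sulfide to an alkyne.

On the left stand two molecules. One is `Fc1ccccc1[C:3]#[N+:5][S-:8]`, a benzene ring with fluorine on one carbon and, on the neighbouring ring carbon, the chain of C3, N5 and S8. C3 is triply bonded to N5, N5 carries a formal positive charge, and S8, at the end of the chain, carries a formal negative charge. The other is `[CH:2]#[C:4]c1ncco1`, where C4 and C2 share a triple bond, C2 carries a hydrogen, and C4 is attached to an oxazole ring at the carbon between that ring's oxygen and nitrogen.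

On the right stands one uncharged molecule, `Fc1ccccc1-[c:3]1[cH:2][c:4](-c2ncco2)[s:8][n:5]1`. C3-C2 forms, joining the nitrile carbon to the hydrogen-bearing end of the alkyne. S8-C4 forms, joining sulfur to the other alkyne end. These two new bonds close a five-membered ring of C3, N5, S8, C4 and C2, with sulfur and nitrogen as neighbours. No link between two atoms is cut outright: C3-N5 and C2-C4, each triple on the left, are drawn as ring bonds on the right, and the formal charges on N5 and S8 are gone. In the new ring, C3 carries the fluorophenyl group, C4 the oxazole and C2 its hydrogen, while N5 and S8 carry nothing further.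

The geometries come from B3LYP-D3(BJ)/def2-SVP and stay the same at both levels; the comparison is of electronic energies in the gas phase; each reaction energy is taken between the separate, relaxed molecules of the two sides. This step's reaction energy is -77.9 kcal/mol at B3LYP/def2-SVP and -85.7 kcal/mol at B3LYP-D3(BJ)/def2-SVP; the shift is -7.8 kcal/mol. Over 396 counted steps of this class, the shift has its median at -8.8 kcal/mol; -10.6 kcal/mol to -7.0 kcal/mol holds eight of ten; among those counted, this step lies inside that span. With a further step of this class in hand, the estimate of the reaction energy at B3LYP-D3(BJ)/def2-SVP is the value at B3LYP/def2-SVP less 8.8 kcal/mol; the margin is 1.8 kcal/mol (how far the span above reaches from its median); what the margin covers is the shift's spread among the counted steps, not the error of either level. Applied to this step, the rule turns -77.9 kcal/mol into -86.7 kcal/mol (less 8.8 kcal/mol), where B3LYP-D3(BJ)/def2-SVP gives -85.7 kcal/mol, 1.0 kcal/mol away, inside the margin.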